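What can the structures of this allyl sulfilimine tell us about the bonds that change in its step, and how high is its barrier?

Let us start from the drawing: `C[C:8](=[CH2:7])[CH2:9][S@@:1](C)=[N:6]C(=O)C(F)(F)F>>C[C:8]([CH2:7][N:6](C(=O)C(F)(F)F)[S:1]C)=[CH2:9]`.

The step drawn here, read from left to right, is a [2,3] rearrangement of an allyl sulfilimine to an N-allyl sulfenamide.

S1 carries a methyl group and is a stereocentre as drawn. It is joined to C9 by a single bond and to N6 by a double bond. N6 bears a trifluoroacetyl group through the carbonyl carbon. C9 is a methylene group bonded to C8, and C8 carries a methyl group and a double bond to C7, the methylene end of the alkene.

Between the two sides, C7-N6 forms and C9-S1 breaks. C7-C8 drops to a single bond and C8-C9 rises to a double bond. C9 is then the methylene end of the alkene. The sulfur-nitrogen double bond of the reactant is drawn as a single bond in the product, where N6 has three neighbours: C7, S1 and the carbonyl carbon. S1 has two neighbours, N6 and its methyl group, and is no stereocentre as drawn.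

The structures are the gas-phase ones throughout, and a solvent model is laid on them in single-point calculations; barriers are heights above the reactant at its lowest located minimum; every barrier here is an electronic energy at B3LYP-D3(BJ)/def2-SVP. In a conductor-like polarizable continuum model of acetonitrile this step's barrier is 16.2 kcal/mol; in the SMD (solvation model based on density) continuum model of acetonitrile it is 15.5 kcal/mol; that makes a shift of -0.7 kcal/mol. Taking the 70 counted steps of the class together, the same change of model shifts the barrier by -0.7 kcal/mol in the median, and by -0.8 kcal/mol to -0.4 kcal/mol in eight of ten; this step is one of the counted; it lies within that span. Turning to a further step of this class, the barrier in the SMD model of acetonitrile is estimated as the one in the conductor-like model of acetonitrile less 0.7 kcal/mol, plus or minus 0.3 kcal/mol, the farthest that the span runs from its median; the margin is on the shift alone, not on how true either model is. Put to this step, the rule gives 16.2 kcal/mol less 0.7 kcal/mol, or 15.5 kcal/mol: to the tenth the barrier computed in the SMD model of acetonitrile; with nothing taken off the gap would be 0.7 kcal/mol. On the same geometries the more reliable ωB97M-V/def2-TZVP puts this step's gas-phase barrier 11.7 kcal/mol higher than B3LYP-D3(BJ)/def2-SVP does.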